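`CCOC(=O)C[C:7]1([Cl:9])[N:1]=[N:6]1>>CCOC(=O)C[C:7][Cl:9].[N:1]#[N:6]`

`COC(=O)OC[C:7]1([Cl:9])[N:1]=[N:6]1>>COC(=O)OC[C:7][Cl:9].[N:1]#[N:6]`

The two reactions shown share their class: either one, taken from left to right as drawn, is a loss of dinitrogen from a diazirine to a carbene.

The single change between the two structures is the group on the methylene carbon beside the diazirine ring: the ethoxycarbonyl member has an ethoxycarbonyl group there, joined to the methylene carbon through its carbonyl carbon, and the methoxycarbonyloxy member has a methoxycarbonyloxy group, joined through an oxygen atom. The left-hand side of each reaction is one molecule with a three-membered ring. The atoms of that ring are C7, N1 and N6, and C7 also bears Cl9 and the methylene carbon. The right-hand side of each reaction is two separate molecules: dinitrogen, made up of N1 and N6, and a carbene in which C7 is bonded to Cl9 and the methylene carbon alone. In both reactions, C7-N1 and C7-N6 are gone on the right-hand side. N1-N6 is drawn double on the left and triple on the right, and no bond is drawn between atoms unconnected on the left. On both sides of each reaction, the changed group stands on neither C7 nor an atom of the ring: the methylene carbon lies between the group and C7.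

The level B3LYP-D3(BJ)/def2-SVP and electronic energy are common to the four reaction energies; in the solvent model no structure is relaxed again: reactants and products stand as optimised in the gas phase; reaction energies are ranked with their signs, the more negative being the lower, and not ranked at 1.0 kcal/mol or less apart; either member's reaction energy is a difference between the separate, relaxed molecules of the two sides: right-hand side less left-hand side.

The ethoxycarbonyl member has a reaction energy of 15.1 kcal/mol in the gas phase, the methoxycarbonyloxy member one of 11.4 kcal/mol; the two differ by 3.7 kcal/mol, with the methoxycarbonyloxy member the lower.

Taken in a conductor-like polarizable continuum model of acetonitrile, the reaction energy is 13.8 kcal/mol in the ethoxycarbonyl member's case and 9.7 kcal/mol in the methoxycarbonyloxy member's, so that the methoxycarbonyloxy member lies 4.1 kcal/mol lower.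

Run the methoxycarbonyloxy member's reaction forwards and the ethoxycarbonyl member's backwards, on paper: the energy of that exchange is the methoxycarbonyloxy member's reaction energy less the ethoxycarbonyl member's.

From the gas phase to the conductor-like model of acetonitrile, -1.3 kcal/mol is the shift of the ethoxycarbonyl member's reaction energy and -1.7 kcal/mol that of the methoxycarbonyloxy member's; the difference was -3.7 kcal/mol and becomes -4.1 kcal/mol: a change of 0.4 kcal/mol.

For 75 pairs from 57 reactions of the class, by size, reaction energies shift by 1.6 kcal/mol in the median and differences change by 0.3 kcal/mol; eight in ten differences change by no more than 0.5 kcal/mol; a lower member can be named in the gas phase in 55 pairs: in the conductor-like model of acetonitrile the same member is lower in 53, the other in none, and the call is too close in 2; that count includes this pair.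

Looking ahead to the next pair of this class, take the difference in the conductor-like model of acetonitrile to be its value in the gas phase: within 0.5 kcal/mol of that value eight times out of ten; the lower member stays the lower in 53 of 55 pairs that can be ranked; one reaction energy alone shifts by 1.6 kcal/mol in the median, at least double the 0.3 kcal/mol of a difference; the accuracy of the continuum model is not what these counts test.

Carried over unchanged, this pair's difference would be off by 0.4 kcal/mol, within the 0.5 kcal/mol allowed; the ranking is the same both times: the methoxycarbonyloxy member lies lower in the gas phase and in the conductor-like model of acetonitrile.

How often such an estimate holds was counted on some computed cases of the class; for further cases it may hold less often.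

B3LYP-D3(BJ)/def2-SVP puts the gas-phase reaction energies too high: on the same geometries ωB97M-V/def2-TZVP gives +8.7 kcal/mol for the ethoxycarbonyl member and +5.4 kcal/mol for the methoxycarbonyloxy member.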